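`CO[C:3]1=[CH:5][CH:9]=[CH:6]C1.FC(F)[CH:7]=[O:1]`

The methoxy group sits on C3 of the diene `COC1=CC=CC1`, and the aldehyde carbon C7 carries the group that varies: difluoromethyl in `O=CC(F)F`, oxazol-2-yl in `O=Cc1ncco1`. The reaction as drawn for the difluoromethyl member is `CO[C:3]1=[CH:5][CH:9]=[CH:6]C1.FC(F)[CH:7]=[O:1]>>CO[C@:3]12C[C@H:6]([CH:9]=[CH:5]1)[O:1][C@H:7]2C(F)F`. Two new bonds form, C3-C7 and C6-O1. C7-O1 drops to a single bond, C5-C9 rises to a double bond, and C3-C5 and C9-C6 drop to single bonds. The varied group stands on an atom that gains a bond.

The forecaster reasoned that the barrier would hang mainly on how electrophilic C7 would be. It reasoned that the difluoromethyl group would polarise the carbonyl strongly and would give up no conjugation on the way to a tetrahedral C7. The forecaster thought the oxazol-2-yl group would withdraw electrons too. It argued that its conjugation with the carbonyl would stabilise the planar aldehyde and that part of this stabilisation would be lost at the transition state. The forecaster expected the difluoromethyl member to have the lower barrier, and it guessed the gap between the two members.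

What follows is electronic energy at ωB97M-V/def2-TZVP on geometries from B3LYP-D3(BJ)/def2-SVP in the gas phase, with each barrier counted from the separated molecules, wherever nothing else is named. The members are compared by their exo transition states, and the endo ones are left out. The blind forecast that the difluoromethyl member would have the lower barrier holds: the barrier in electronic energy above the separated molecules at ωB97M-V/def2-TZVP//B3LYP-D3(BJ)/def2-SVP in the gas phase for the difluoromethyl member, 18.2 kcal/mol, is lower than that for the oxazol-2-yl member, 19.3 kcal/mol. On the size of the difference, the blind forecast of 3.0 kcal/mol for the gap by which the difluoromethyl member would lie below the other, both barriers taken in electronic energy above the separated molecules at ωB97M-V/def2-TZVP//B3LYP-D3(BJ)/def2-SVP in the gas phase, came out 1.9 kcal/mol too large, which counts as a hit. In the calculation, the barrier in electronic energy above the separated molecules at ωB97M-V/def2-TZVP//B3LYP-D3(BJ)/def2-SVP in the gas phase of the oxazol-2-yl member lies 1.1 kcal/mol above that of the difluoromethyl member.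

Attention turns to the transition states. The group stands on C7, and the bond to ask about at that carbon is C3-C7. C3-C7 at the transition state of the difluoromethyl member, 2.02 Å, is shorter than that bond at the transition state of the oxazol-2-yl member, 2.11 Å. The bond orders are of Wiberg's kind, in the IAO basis, at B3LYP-D3(BJ)/def2-SVP. On that scale, C3-C7 has covered 51% of the way to its product bond order at the transition state of the difluoromethyl member, and C3-C7 has covered 46% of the way to its product bond order at the transition state of the oxazol-2-yl member. Then comes the new bond from the carbonyl oxygen O1 to the ring carbon C6. For its length, C6-O1 at the transition state of the oxazol-2-yl member, 1.85 Å, is shorter than that bond at the transition state of the difluoromethyl member, 2.00 Å. In terms of bond order, the share of its change in bond order that C6-O1 has made at the transition state of the oxazol-2-yl member, 54%, is larger than that at the transition state of the difluoromethyl member, 42%. The transition state is central in both members. At the end of the step, the reaction energy in electronic energy between the separate, relaxed molecules of the two sides at ωB97M-V/def2-TZVP//B3LYP-D3(BJ)/def2-SVP in the gas phase for the oxazol-2-yl member, -9.4 kcal/mol, is higher than that for the difluoromethyl member, -13.8 kcal/mol. Does the C3-C7 distance at the transition state go along with the barrier here? In this pair the lower barrier in electronic energy above the separated molecules at ωB97M-V/def2-TZVP//B3LYP-D3(BJ)/def2-SVP in the gas phase goes with the shorter C3-C7 distance at the transition state.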